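At the reactant end of the path stand `C[N-][N+]#Cc1ccc([N+](=O)[O-])cc1` and `C#CSC`, and the step as drawn is `C[N-:2][N+:4]#[C:9]c1ccc([N+](=O)[O-])cc1.CS[C:8]#[CH:6]>>CS[c:8]1[c:9](-c2ccc([N+](=O)[O-])cc2)[n:4][n:2](C)[cH:6]1`. The step drawn here, read from left to right, is a 1,3-dipolar cycloaddition of a nitrile imine to an alkyne.

The partner with the nitro group holds a chain of three reacting atoms. N2 carries the methyl group and a formal negative charge, N4 carries a formal positive charge, and C9 is triple-bonded to N4 and carries the para-nitrophenyl ring. In the other partner, C8 and C6 share a triple bond; C8 carries the methylthio group and C6 a hydrogen.

The ends of the chain are N2 and C9, and the ends of the alkyne are C6 and C8. Two bonds form: C9-C8 and N2-C6. C9 thus joins the carbon with the sulfur group, and N2 joins the carbon with the hydrogen. No bond is drawn as breaking. C9-N4 and C8-C6 are triple bonds on the left of the drawing and ring bonds on the right. The product holds a five-membered ring, with the para-nitrophenyl ring and the methylthio group on neighbouring ring carbons.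

Two conventions apply to the computed path. Throughout, barriers are counted from the complex of the two partners; unless something else is named they are given in electronic energy, in the gas phase, at B3LYP-D3(BJ)/def2-SVP. Bond orders are Wiberg bond orders in the IAO basis and charges are IAO charges.

Where on this path does the transition state lie? The transition state lies at 23% of the stretch of the path in which the bonds change. The atoms to look at are the pairs C9 with C8 and N2 with C6. For these pairs the calculation finds that at 24% of the stretch of the path in which the bonds change the electronic energy at B3LYP-D3(BJ)/def2-SVP in the gas phase is 11.0 kcal/mol above the complex of the two partners, with C9-C8 at 2.44 Å (bond order 0.20), N2-C6 at 2.29 Å (0.23).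

How high is the climb? The calculation arrives at an 11.0 kcal/mol barrier in electronic energy above the complex of the two partners at B3LYP-D3(BJ)/def2-SVP in the gas phase, with an 11.4 kcal/mol barrier in electronic energy above the complex of the two partners at ωB97M-V/def2-TZVP//B3LYP-D3(BJ)/def2-SVP in the gas phase beside it.

How far have the bond changes come at the transition state? Judged by how far the bond changes have come at the transition state, 16% on average (under 40% early, over 60% late), the transition state is early; the per cent of the stretch says where it lies on the way, which is another measure. The path runs in one stage.

Then C9-C8 and N2-C6 are the bonds to look at again. In the calculation, at 74% of the stretch of the path in which the bonds change the electronic energy at B3LYP-D3(BJ)/def2-SVP in the gas phase is 41.8 kcal/mol below the complex of the two partners, with C9-C8 at 1.80 Å (bond order 0.92), N2-C6 at 1.65 Å (0.94). At 74% of that stretch the path is not yet at its end: the energy there lies 61.3 kcal/mol above the minimum at the product end of the path. The calculation assigns the step a reaction energy of -103.1 kcal/mol in electronic energy between the minima at the two ends of the path at B3LYP-D3(BJ)/def2-SVP in the gas phase.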